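The ring `[cH:3]1[cH:6][cH:9][n:7][n:11][cH:2]1` has six atoms, two of them neighbouring nitrogens. C2 stands next to N11 and C9 stands next to N7, and each of these two carbons bears one hydrogen. In the alkene `CN(C)/[CH:10]=[CH:4]/C#N`, C10 bears the dimethylamino group and C4 bears the cyano group. Drawn in full, the step is `[cH:3]1[cH:6][cH:9][n:7][n:11][cH:2]1.CN(C)/[CH:10]=[CH:4]/C#N>>CN(C)[C@H:10]1[C@@H:9]2[CH:6]=[CH:3][C@@H:2]([N:11]=[N:7]2)[C@@H:4]1C#N`. Two bonds form, C9-C10 and C2-C4. In the drawn product, N7-N11 is a double bond bridging C2 and C9, and C3-C6 is a double bond as well, while C4-C10 has dropped from a double to a single bond.

The step drawn here, read from left to right, is a Diels-Alder reaction of an azine with an alkene.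

What would one expect from these groups? The forecaster reasoned, mistakenly, that the dimethylamino group would make C10 the electron-rich end of the alkene; in an enamine that end is the far carbon, here C4. On that premise the forecaster expected C9-C10 to change before C2-C4, wrongly supposing that the cyano group on C4 would make that carbon less nucleophilic than C10, when C4 is the more nucleophilic of the two. The forecaster pictured a single transition state with no intermediate behind it, so the path should run in one stage. The forecaster argued that the match between the electron-rich alkene and the electron-poor ring would lower the barrier. The forecaster judged that charge transfer would stabilise the transition state and that it should be central on average.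

From here on, unless something else is named, barriers are counted from the complex of the two partners and given in electronic energy, in the gas phase, at B3LYP-D3(BJ)/def2-SVP. Likewise, the bond orders are of Wiberg's kind, in the IAO basis and the charges are IAO charges. For C9-C10 and C2-C4, once 3% of the stretch of the path in which the bonds change lies behind, the electronic energy at B3LYP-D3(BJ)/def2-SVP in the gas phase has come to 18.5 kcal/mol above the complex of the two partners; C9-C10 measures 2.76 Å (bond order 0.04), C2-C4 measures 2.46 Å (0.07).

Where does the transition state lie? The transition state comes at 50% of the stretch of the path in which the bonds change. The blind forecast that the transition state would be central holds: early or late is judged here by the bond orders: on average the two forming bonds have come 48% of their way at the transition state (early under 40%, late over 60%), which makes it central; the place on the way, in per cent of the stretch, is a second measure.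

How high does the energy go at that point? The calculation gives a 39.7 kcal/mol barrier above the complex of the two partners, in electronic energy at ωB97M-V/def2-TZVP//B3LYP-D3(BJ)/def2-SVP in the gas phase. Beside it stands a 39.3 kcal/mol barrier above the complex of the two partners, in electronic energy at B3LYP-D3(BJ)/def2-SVP in the gas phase. The blind forecast of 20.0 kcal/mol for the barrier in electronic energy above the complex of the two partners at B3LYP-D3(BJ)/def2-SVP in the gas phase was 19.3 kcal/mol too low.

Do C9-C10 and C2-C4 change at once, or one after the other? The blind forecast that C9-C10 would change before C2-C4 along the path does not hold: along the path C9-C10 lags behind C2-C4. C2-C4 is half changed at 41% of the stretch of the path in which the bonds change, and C9-C10 is half changed at 68% of that stretch.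

And how many stages does the path have? The blind forecast that the path would run in one stage holds: the path has a single stage.

Once more at C9-C10 and C2-C4, once 99% of the stretch of the path in which the bonds change lies behind, the electronic energy at B3LYP-D3(BJ)/def2-SVP in the gas phase has come to 24.9 kcal/mol above the complex of the two partners; C9-C10 measures 1.73 Å (bond order 0.81), C2-C4 measures 1.58 Å (0.91). From the point at 99% of that stretch the energy has 5.3 kcal/mol yet to fall to the minimum at the product end of the path. The calculation finds a reaction energy of 19.6 kcal/mol between the minima at the two ends of the path, in electronic energy at B3LYP-D3(BJ)/def2-SVP in the gas phase. On the same geometries the more reliable ωB97M-V/def2-TZVP gives this step a reaction energy of +10.1 kcal/mol.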